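`C1N(C)C(C[C@H](C=1C(N(C[CH:3]=[CH2:8])c1c(ccc(-c2c(=O)n(ncc2)CCO)[c:2]1)C)=O)c1ccc(F)cc1)=O`

A: The bond to make is C3-C2, and no drawn bond breaks: `C1N(C)C(C[C@H](C=1C(N(C[CH:3]=[CH2:8])c1c(ccc(-c2c(=O)n(ncc2)CCO)[c:2]1)C)=O)c1ccc(F)cc1)=O>>c1(c2[c:2]([C@@H:3](CN2C(C2=CN(C(C[C@H]2c2ccc(cc2)F)=O)C)=O)[CH2:8])c(cc1)-c1c(n(CCO)ncc1)=O)C`. C8-C3 turns into a single bond.

B: What sits on the reacting atoms?

A: C2 is the ring carbon with the open valence. Its neighbours are the ring carbon bearing the amide nitrogen and the ring carbon bearing the six-membered ring with two adjacent nitrogens. C3 carries one hydrogen and is joined to C8 and to a methylene group on that same amide nitrogen. C8 is a terminal methylene.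

B: Does the new bond reach C3, the inner alkene carbon, with C8 outside the new ring?

A: As drawn, yes. C3 becomes a ring member, and C8 stays outside as a methylene group with the open valence in the product.

In kind, the step is a five-membered ring closure by an aryl radical on an allyl group.

B: So the nitrogen and its methylene group link C2 to C3. How far apart are those two atoms at the saddle point, and how long is the alkene bond there?

A: The saddle point shows C3-C2 of length 2.29 Å at the saddle and C8-C3 at 1.35 Å at the saddle point.

B: And what lies on either side of that picture?

A: The computation finds a C8-C3 length of 1.32 Å in the path's first minimum. Against that stand C8-C3 at 1.48 Å at the path's end and C3-C2 at 1.52 Å in the path's last minimum.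

B: How high is the step, and what is the balance between reactant and product?

A: On energies, barriers count from the starting minimum, in gas-phase free energy (Grimme's treatment of low modes, 1 atm and 298 K). Behind the coordinates and energies stands OrbMol v2, which is a neural network potential. This step has a barrier of 5.6 kcal/mol. Next comes a -33.0 kcal/mol reaction energy between the minima at either end. One starting conformer stands behind the barrier. The potential was built to copy ωB97M-V/def2-TZVPD.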